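`C[C@@H:8]1[CH2:3][c:10]2[cH:4][cH:1][cH:11][cH:9][c:6]21`

The bonds to be made and broken, C8-C3 and those around C10 and C6, can be read from the labelled reaction `C[C@@H:8]1[CH2:3][c:10]2[cH:4][cH:1][cH:11][cH:9][c:6]21>>C/[CH:8]=[c:6]1/[c:10](=[CH2:3])[cH:4][cH:1][cH:11][cH:9]1`. The step drawn here, read from left to right, is an electrocyclic ring opening of a cyclobutene. The reactant is a bicyclic hydrocarbon: a four-membered carbocycle fused to a benzene ring along one shared edge. That shared edge is the bond C10-C6, which is at once the double bond of the cyclobutene and a bond of the benzene ring. The cyclobutene ring runs from C6 to C8, from C8 to C3, from C3 to C10 and back to C6. The other members of the benzene ring are C4, C1, C11 and C9, each with one hydrogen; C4 stands next to C10, and C9 stands next to C6. C8 is a stereocentre and bears a methyl group and one hydrogen. C3 is a methylene carbon and bears two hydrogens. C10 and C6, next to these two carbons, carry no substituent of their own.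

One connection between atoms is lost: C8-C3 breaks, and the cyclobutene ring opens. No new connection between atoms forms, and every other change is a change of bond order on the same carbon skeleton. C8-C6 rises to a double bond, and C10-C3 rises to a double bond. C10-C6 drops to a single bond, and so does C10-C4. Around the remaining ring, C4-C1 rises to a double bond, and C11-C9 rises to a double bond. The product `[CH2:3]=[c:10]1[cH:4][cH:1][cH:11][cH:9]/[c:6]1=[CH:8]\C` is a six-membered carbocycle with two double bonds in the ring and two exocyclic double bonds on adjacent ring atoms. The methyl group stays on C8, which now carries one hydrogen and is no longer a stereocentre. C3 has become a methylene end with no substituent. Across C8-C6 the product is drawn with a defined configuration, the methyl group trans to C10. Both structures are neutral hydrocarbons of the same formula, with no heteroatom and no formal charge, and the step turns one molecule into one molecule.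

Energies are electronic, at B3LYP-D3(BJ)/def2-SVP in the gas phase, counted from the minimum at the reactant end of the path; how far a bond has come means the share made of its change in Wiberg bond order between the path's two ends. The step has a barrier of 39.7 kcal/mol and a reaction energy of +14.2 kcal/mol. At the saddle point C8-C3 measures 2.30 Å (bond order 0.59). The 210 steps of its class, computed alike, have a median of 45% for how far the breaking bond has come at the saddle point, and eight of ten lie between 41% and 49%; here it is 47%: this step lies inside that span. Cut in two at their median reaction energy, -9.5 kcal/mol, these steps part so: the more downhill half has its saddle points at a median of 46%, the other half at 43%: in this class the two halves do not part clearly; this step is of the less downhill half. Beside two other classes computed alike, from the most downhill on, each with its median reaction energy and the median of how far the bonds have come at its saddle points: 45 steps of the kind an addition of a singlet carbene to an alkyne (a cyclopropene forms): -66.8 kcal/mol, 26%; 43 steps of the kind a retro-Diels-Alder loss of an alkene from a bicyclooctadiene to an arene: -10.3 kcal/mol, 50%; this step's own class, 210 steps: -9.5 kcal/mol, 45%.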